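The hydrogen member: `CN1[CH2:5][CH:6]=[CH:1][CH2:3]1>>Cn1[cH:5][cH:6][cH:1][cH:3]1.[H][H]`. The methoxy member: `CO[C:1]1=[CH:6][CH2:5]N(C)[CH2:3]1>>CO[c:1]1[cH:6][cH:5]n(C)[cH:3]1.[H][H]`. Each of the two reactions drawn here, read from left to right, is a loss of dihydrogen from a five-membered ring (a 1,4-elimination across the ring).

The single change between the two structures is the group on C1: a hydrogen atom in the hydrogen member, a methoxy group in the methoxy member. Each reactant is a five-membered ring of one nitrogen and four carbons, with a methyl group on the nitrogen and one carbon-carbon double bond opposite it. In both members, C5 and C3 flank the nitrogen, and each is a methylene carbon. The bonds H5-C5 and C3-H3 break, and H5-H3 forms. C6-C1, the double bond of the reactant, drops to a single bond, while C5-C6 and C1-C3 rise to double bonds. C1 itself neither gains nor loses an atom; it is bonded directly to C3, a carbon that gives up hydrogen, and stands two bonds from C5. The products are dihydrogen and a pyrrole ring with methyl on nitrogen, which in the methoxy member keeps its methoxy group on C1.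

Which barrier is the lower is said only for gaps over 1.0 kcal/mol; electronic energy and the gas phase apply to every barrier here; a barrier means, for both members, the height above the reactant at its lowest located minimum; each structure is the one optimised at B3LYP-D3(BJ)/def2-SVP, whatever the level of its energy. The barriers at M06-2X/def2-TZVP are 48.1 kcal/mol for the hydrogen member and 51.7 kcal/mol for the methoxy member, a gap of 3.6 kcal/mol with the hydrogen member as the lower. The hydrogen member comes to a barrier of 47.4 kcal/mol at ωB97M-V/def2-TZVP, the methoxy member to one of 50.8 kcal/mol; the hydrogen member's is the lower by 3.4 kcal/mol. The change from M06-2X/def2-TZVP to ωB97M-V/def2-TZVP moves the hydrogen member's barrier by -0.7 kcal/mol and the methoxy member's by -0.9 kcal/mol: the gap (the methoxy member's barrier less the hydrogen member's) goes from +3.6 kcal/mol to +3.4 kcal/mol and so moves by 0.2 kcal/mol. Among 213 counted pairs that 178 reactions of the class form, a single barrier moves by a median of 1.1 kcal/mol, the gap of a pair by a median of 0.1 kcal/mol, signs left aside; eight of ten gaps stay within 0.2 kcal/mol; the order that is called at M06-2X/def2-TZVP, in 75 pairs, stands at ωB97M-V/def2-TZVP in 65, is turned round in none and is too close to call in 10; this pair is among those counted. As for a further pair of this class, the gap at M06-2X/def2-TZVP carries over to ωB97M-V/def2-TZVP as it is, within 0.2 kcal/mol in eight cases of ten; the barriers themselves move at least twice as far: 1.1 kcal/mol in the median against 0.1 kcal/mol; these numbers leave aside how near either level comes to the truth. With 0.2 kcal/mol, the move of this pair's gap lies within the allowance of 0.2 kcal/mol; the pair's order holds: the hydrogen member has the lower barrier at M06-2X/def2-TZVP and at ωB97M-V/def2-TZVP.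

How often such an estimate holds was counted on some computed cases of the class; for further cases it may hold less often.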